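`C[C:9](=[O:7])[CH:1]=[C:3]=[O:8].C[C:2]#[CH:4]>>C[c:9]1[o:7][cH:4][c:2](C)[c:3](=[O:8])[cH:1]1`

`C[C:9](=[O:7])[CH:1]=[C:3]=[O:8].Brc1ccc([C:2]#[CH:4])cc1>>C[c:9]1[o:7][cH:4][c:2](-c2ccc(Br)cc2)[c:3](=[O:8])[cH:1]1`

Read from left to right, both reactions drawn here are of one class: each is a [4+2] cycloaddition of an alpha-oxoketene with an alkyne to a 4H-pyran-4-one.

Both reactions start from the same alpha-oxoketene. Its acetyl group has C9 double-bonded to O7 and carrying a methyl group, and C9 is attached to C1. C1 bears a hydrogen and is double-bonded to C3, which is double-bonded to O8. The partner in each reaction is a terminal alkyne: C4 bears a hydrogen and C2 bears the substituent. In the methyl member that alkyne is propyne. In the 4-bromophenyl member, C2 carries a benzene ring with bromine para to the alkyne.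

Two bonds form in each reaction, O7-C4 and C3-C2, and no drawn bond breaks. Within the drawn skeleton, C9-C1 rises to a double bond, O7-C9 drops to a single bond, C1-C3 drops to a single bond, and C4-C2 drops to a double bond.

The one group that changes is the group on C2: methyl in one member, 4-bromophenyl in the other. It sits directly on an atom that gains a bond.

Each product holds a six-membered ring of five carbons and one oxygen. Going round from O7: C9 with its methyl group, C1 with its hydrogen, C3 with O8 as the ketone oxygen, C2 with the varied group, C4 with its hydrogen, then back to O7.

Either member's barrier starts from the separated molecules; the level B3LYP-D3(BJ)/def2-SVP and the gas phase hold for every barrier here; both kinds of energy rest on the geometries computed at B3LYP-D3(BJ)/def2-SVP, and the harmonic frequencies are computed there too; two barriers that lie 1.0 kcal/mol or less apart count as too close to call; 298.15 K and 1 atm, ideal gas, are the conditions of the free energies; the free energy, unlike the electronic energy, counts that two separate molecules give up free motion to reach one saddle point.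

In electronic energy, the methyl member has a barrier of 16.5 kcal/mol and the 4-bromophenyl member one of 16.9 kcal/mol; the gap, 0.4 kcal/mol, is too close to call.

The barriers in free energy are 28.8 kcal/mol for the methyl member and 29.9 kcal/mol for the 4-bromophenyl member; between the two lies a gap of 1.1 kcal/mol, the methyl member being the lower.

The barriers move by +12.3 kcal/mol for the methyl member and by +13.0 kcal/mol for the 4-bromophenyl member between electronic energy and free energy; the gap, the 4-bromophenyl member's barrier less the methyl member's, goes from +0.4 kcal/mol to +1.1 kcal/mol: a move of 0.7 kcal/mol.

For the 299 pairs counted in this class, which 216 reactions make up, barriers move by 12.7 kcal/mol in the median, gaps by 0.5 kcal/mol, each taken without its sign; in eight of ten pairs the gap moves by 0.8 kcal/mol at most; where the gap is called in electronic energy, in 196 pairs, the order holds in free energy in 170, turns in none and is too close to call in 26; the count holds this pair too.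

Should a further pair of this class come up, the gap in free energy is estimated as the gap in electronic energy, plus or minus 0.8 kcal/mol in eight cases of ten; the barriers themselves move at least twice as far: 12.7 kcal/mol in the median against 0.5 kcal/mol; these numbers leave aside how near the harmonic treatment comes to the truth.

Here the gap moves by 0.7 kcal/mol and so lies within the 0.8 kcal/mol that eight of ten keep; in electronic energy the two are too close to call; in free energy the methyl member has the lower barrier.

How often such an estimate holds was counted on some computed cases of the class; for further cases it may hold less often.

B3LYP-D3(BJ)/def2-SVP puts the electronic barriers too low: on the same geometries ωB97M-V/def2-TZVP gives 25.0 kcal/mol for the methyl member and 25.0 kcal/mol for the 4-bromophenyl member.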